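`C[CH:7](C)[C:5](C)(C)[N+:8](C)(C)[O-:6]`

Two methyl groups and the hydrogen H7 sit on C7, and two further methyl groups sit on the neighbouring carbon C5, in the reaction `C[CH:7](C)[C:5](C)(C)[N+:8](C)(C)[O-:6]>>C[C:7](C)=[C:5](C)C.C[N:8](C)[OH:6]`. The step drawn here, read from left to right, is a Cope elimination. The reactant `C[CH:7](C)[C:5](C)(C)[N+:8](C)(C)[O-:6]` is a single neutral molecule, an amine oxide that carries two formal charges: a positive one on N8 and a negative one on O6. N8 bears four substituents: two methyl groups, C5 and O6. O6 is bonded to N8 alone and bears no hydrogen. C5 is bonded to three carbons and to N8, and it also bears no hydrogen. C7 is bonded to three carbons and to H7, the one hydrogen on that atom. The methyl groups on C5 carry hydrogens of their own, but the step as drawn takes H7 from C7. Along the bonds of the reactant, the chain from H7 to O6 runs through C7, C5 and N8, and the two ends of that chain are the atoms of the new bond to hydrogen. H7-C7 breaks and H7-O6 forms, so H7 passes from carbon to oxygen. C5-N8 breaks, and this divides the one molecule into two. C7-C5 rises to a double bond, which is the new feature of the alkene `CC(C)=C(C)C`, with two methyl groups on each of its alkene carbons. The other product, dimethylhydroxylamine `C[N:8](C)[OH:6]`, has a hydroxyl group at O6, and neither N8 nor O6 carries a formal charge. Geometries from B3LYP-D3(BJ)/def2-SVP; on them electronic energies in the gas phase, barriers from the reactant at its lowest located minimum. The barrier of this step: 13.9 kcal/mol at B3LYP-D3(BJ)/def2-SVP; 24.5 kcal/mol at ωB97M-V/def2-TZVP; the move, +10.6 kcal/mol. For that change the class's median is +9.1 kcal/mol over 58 steps computed alike; eight of ten lie between +4.8 kcal/mol and +12.4 kcal/mol; this step lies inside that span. In eight of ten or more of these steps the class's median, added to the barrier at B3LYP-D3(BJ)/def2-SVP, gave the barrier at ωB97M-V/def2-TZVP to within 4.3 kcal/mol: on a next step of the class computed alike allow for that much. On this step itself 13.9 kcal/mol with the median added gives 23.0 kcal/mol, 1.5 kcal/mol from the 24.5 kcal/mol at ωB97M-V/def2-TZVP: within that allowance; without the median added the miss is 10.6 kcal/mol; this step is itself among the 58 steps counted.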